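The question: for `C(c1ccc(-c2ccccc2)cc1)NC(=O)c1[c:2]([O-:7])c(ccn1C)=O.[Br:8][CH2:4]c1ccc(F)cc1>>C(c1ccc(cc1)-c1ccccc1)NC(=O)c1n(C)ccc(=O)[c:2]1[O:7][CH2:4]c1ccc(cc1)F.[Br-:8]`, how high does the barrier lie, and how long are O7-C4 and C4-Br8 at the saddle? The forecaster could see the structures, the bonds that change, the level and the medium, and it could see no number of the calculation. The step is an SN2 attack on an alkyl halide by an aryloxide. As drawn, O7 bears the negative charge and is bonded to the ring carbon C2, and C4 is the methylene carbon that bears Br8. O7-C4 forms and C4-Br8 breaks.

The forecaster mistakenly took the charge on O7 to be shared with the ring carbonyl oxygen (resonance carries it instead to the amide-bearing ring carbon and the amide carbonyl), and reasoned that the sharing would make the anion less reactive than a simple alkoxide. The forecaster thought that the neighbouring amide hydrogen could bond to O7 and would reduce its reactivity further. The forecaster assumed that electrostatic attraction would hold the two partners together, and that spreading the charge over oxygen and bromine at the transition state would cost part of that binding. The forecaster expected help for C4 from the aryl ring and little net effect from the para fluorine. The forecaster judged that bromide would be a good leaving group, and that the step would be only modestly exothermic from the bound partners. The forecaster concluded that the barrier would be higher than for a bare alkoxide. The forecaster inferred from near thermoneutral energetics and a weak nucleophile that C4-Br8 should be stretched beyond its reactant length at the saddle point, and that O7-C4 should stay above its final length.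

The height comes first. Both energies and geometries were computed with a neural network potential named OrbMol v2. The measure is gas-phase electronic energy, from the partners' complex, except where stated. The computation returns a barrier that comes to 16.9 kcal/mol. The blind guess of 13.0 kcal/mol for the barrier proved 3.9 kcal/mol too low. The path began from a single initial conformer.

Now the transition state itself. GFN2-xTB supplied both the charges and the Wiberg bond orders. The computed saddle point carries O7-C4 with a bond order of 0.33 at the saddle point, C4-Br8 with a bond order of 0.41 and C2-O7 with a bond order of 1.29.

For the forming bond, the product has O7-C4 at 1.45 Å at the product end. The optimised saddle point shows O7-C4 at 1.98 Å at the saddle. The guess of 2.02 Å for O7-C4 was 0.04 Å too long.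

Then the breaking bond: the reactant has C4-Br8 measuring 1.98 Å at the reactant end. The computed saddle point shows C4-Br8 at 2.56 Å at the saddle point. The guess of 2.38 Å for C4-Br8 lay 0.18 Å too short. The potential imitates ωB97M-V/def2-TZVPD.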